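Start with the reaction as drawn and with what sits on its reacting atoms: `CC(C)C[C:6]1=[CH:5][CH2:1][N:7]=[N:3][C@H:8]1C>>CC(C)C/[C:6]([CH:5]=[CH2:1])=[CH:8]\C.[N:7]#[N:3]`. As drawn, from left to right, this step is a retro-Diels-Alder loss of dinitrogen from a 3,6-dihydropyridazine to a diene.

What does the ring hold? It has six atoms: C1, C5, C6, C8, N3 and N7. N3 and N7 are joined to each other by a double bond, and neither nitrogen bears a substituent. Next to N7 stands C1, a methylene carbon with two hydrogens. Next to N3 stands C8, a stereocentre that bears a methyl group and one hydrogen. The ring's carbon-carbon double bond is C5-C6: C5 bears one hydrogen, and C6 bears an isobutyl group.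

Which bonds must change? You can read that off by comparing the two sides. Two bonds break, C1-N7 and C8-N3, each joining a ring carbon to a ring nitrogen. No bond forms between atoms that were apart in the reactant; everything else is a change of order. N3-N7 rises from a double to a triple bond, and the two nitrogens leave as dinitrogen. C5-C6 drops to a single bond. C1-C5 rises to a double bond, and C6-C8 rises to a double bond.

What is new in the product? The ring is gone, and you now have an open-chain diene. C1 is its terminal methylene end, C6 carries the isobutyl group, and C8 bears the methyl group and one hydrogen. C8 is a stereocentre no longer, and the C6-C8 double bond is drawn with a defined geometry.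

Barriers from the reactant at its lowest located minimum, in electronic energy, in the gas phase, on geometries optimised at B3LYP-D3(BJ)/def2-SVP. Between M06-2X/def2-TZVP and ωB97M-V/def2-TZVP this step's barrier moves by +1.1 kcal/mol: from 11.2 kcal/mol to 12.3 kcal/mol. Its class, 326 steps computed alike, has a median of +1.1 kcal/mol for that change, with eight of ten from +0.9 kcal/mol to +1.5 kcal/mol: this step lies inside that span. What to allow for on a next step of this class computed alike: 0.4 kcal/mol around the barrier at M06-2X/def2-TZVP with the class's median added, as in eight of ten or more of these steps. For this step the sum is 12.3 kcal/mol and the barrier at ωB97M-V/def2-TZVP 12.3 kcal/mol: 0.0 kcal/mol apart, within the allowance.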